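A: Two bonds have to break in `FC(F)(F)[c:6]1[n:9][n:8][n:4](-c2ccoc2)[n:2]1>>FC(F)(F)[C:6]#[N+:2][N-:4]c1ccoc1.[N:9]#[N:8]`: C6-N9 and N4-N8. The drawn step makes no bond between atoms that were apart.

B: What does the ring look like on the left?

A: Five-membered, with one carbon and four nitrogens. C6 bears the trifluoromethyl group and N4 the furan ring. Cutting those two bonds takes N8 and N9 out of the ring as a pair.

B: And what remains of the ring?

A: An open chain of C6, N2 and N4, with a positive formal charge on N2 and a negative one on N4. C6-N2 is drawn as a triple bond in `FC(F)(F)C#[N+][N-]c1ccoc1`, and N8-N9 as the triple bond of `N#N`. As drawn, from left to right, this step is a loss of dinitrogen from a 2,5-disubstituted tetrazole to a nitrile imine.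

B: Where was the saddle point located, and how high does it lie over the reactant? How far does that height differ from one level to another?

A: The saddle point and the minima on both sides were optimised at B3LYP-D3(BJ)/def2-SVP, in the gas phase; every other level is a single point on those geometries. Barriers are counted from the reactant at its lowest located minimum; unless something else is named they are given in electronic energy, in the gas phase, at B3LYP-D3(BJ)/def2-SVP. The calculation gives a barrier of 39.6 kcal/mol in electronic energy above the reactant at its lowest located minimum at B3LYP-D3(BJ)/def2-SVP in the gas phase.

B: Take the dispersion term away from that level.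

A: Then the saddle point stands at a barrier of 39.4 kcal/mol in electronic energy above the reactant at its lowest located minimum at B3LYP/def2-SVP//B3LYP-D3(BJ)/def2-SVP in the gas phase.

B: A different level on that basis set?

A: There the saddle point carries a barrier of 48.7 kcal/mol in electronic energy above the reactant at its lowest located minimum at PBE0-D3(BJ)/def2-SVP//B3LYP-D3(BJ)/def2-SVP in the gas phase.

B: And the two levels on other basis sets?

A: One of them brings a barrier of 47.3 kcal/mol in electronic energy above the reactant at its lowest located minimum at M06-2X/def2-TZVP//B3LYP-D3(BJ)/def2-SVP in the gas phase. The other brings a barrier of 47.2 kcal/mol in electronic energy above the reactant at its lowest located minimum at ωB97X-D/6-311+G(d,p)//B3LYP-D3(BJ)/def2-SVP in the gas phase.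

B: Now the reaction energies, in the same order of levels.

A: We start from a reaction energy in electronic energy between the separate, relaxed molecules of the two sides at B3LYP-D3(BJ)/def2-SVP in the gas phase that comes to 21.1 kcal/mol. Next stands a reaction energy in electronic energy between the separate, relaxed molecules of the two sides at B3LYP/def2-SVP//B3LYP-D3(BJ)/def2-SVP in the gas phase that comes to 17.7 kcal/mol. Then comes a reaction energy in electronic energy between the separate, relaxed molecules of the two sides at PBE0-D3(BJ)/def2-SVP//B3LYP-D3(BJ)/def2-SVP in the gas phase that comes to 31.4 kcal/mol. The fourth entry is a reaction energy in electronic energy between the separate, relaxed molecules of the two sides at M06-2X/def2-TZVP//B3LYP-D3(BJ)/def2-SVP in the gas phase that comes to 19.1 kcal/mol. The step closes the series with a reaction energy in electronic energy between the separate, relaxed molecules of the two sides at ωB97X-D/6-311+G(d,p)//B3LYP-D3(BJ)/def2-SVP in the gas phase that comes to 22.8 kcal/mol.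

B: Back to the barrier, set against the geometry's own level. What does the dispersion term do?

A: At B3LYP-D3(BJ)/def2-SVP, in electronic energy, the D3(BJ) dispersion term moves the barrier, counted from the reactant at its lowest located minimum, by 0.1 kcal/mol, which counts as about the same.

B: And the level on the same basis set?

A: Going from B3LYP-D3(BJ)/def2-SVP to PBE0-D3(BJ)/def2-SVP//B3LYP-D3(BJ)/def2-SVP, in electronic energy in the gas phase, raises the barrier, counted from the reactant at its lowest located minimum, by 9.1 kcal/mol.

B: The remaining two?

A: Going from B3LYP-D3(BJ)/def2-SVP to M06-2X/def2-TZVP//B3LYP-D3(BJ)/def2-SVP, in electronic energy in the gas phase, raises the barrier, counted from the reactant at its lowest located minimum, by 7.7 kcal/mol. Going from B3LYP-D3(BJ)/def2-SVP to ωB97X-D/6-311+G(d,p)//B3LYP-D3(BJ)/def2-SVP, in electronic energy in the gas phase, raises the barrier, counted from the reactant at its lowest located minimum, by 7.6 kcal/mol.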